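The bonds to make and break can be read straight off `C1COC(C[C:3]#[CH:1])O1.C[S:5][OH:2]>>C[S@:5]([C:3](CC1OCCO1)=[CH2:1])=[O:2]`: C1-H2 and C3-S5 form, and O2-H2 breaks. The step drawn here, read from left to right, is a syn addition of a sulfenic acid to an alkyne over five centres, giving the vinyl sulfoxide. Partner A is `[CH:1]#[C:3]CC1OCCO1`, which bears C1 and C3, and partner B is `C[S:5][OH:2]`, which bears O2, S5 and H2.

On partner A, C1 is the end carbon of the triple bond and carries one hydrogen, while C3 carries a methylene group that leads to a ring. The ring in partner A has five atoms, two of them oxygen. On partner B, S5 holds a methyl group and O2, and O2 holds H2. In the product, the C1-C3 triple bond ends up as a double bond, the O2-S5 single bond becomes a double bond, C1 carries two hydrogens, and S5 is bonded to C3, its methyl group and O2.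

Does all this happen in one go? The path has a single stage. The saddle point shows lengths of 1.48 Å for C1-H2 and 2.38 Å for C3-S5 and 1.14 Å for O2-H2 at the transition state. For scale, the finished bonds have a C1-H2 distance of 1.09 Å at the product end of the path and a C3-S5 distance of 1.84 Å. Partner B starts with an O2-H2 distance of 0.97 Å at the reactant end of the path.

How far has each bond come, and does the hydrogen leave O2 at the pace it arrives on C1? Charges are IAO charges and bond orders are Wiberg bond orders in the IAO basis, at B3LYP-D3(BJ)/def2-SVP. The bond order of C1-H2 at the transition state, 0.34, and that of C3-S5, 0.37, are about the same. The saddle point has an O2-H2 bond order of 0.54 at the transition state. O2-H2 and C1-H2 are about equally far along at the transition state, and along the path O2-H2 and C1-H2 change together. The three forming and breaking bonds have made 38% of their change in bond order on average at the transition state, and the step has a synchronicity of 0.92 at the transition state. Where does that put the saddle point between the two ends? The transition state is early.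

Which partner gives up electrons? Looking at the frontier orbitals, the gap from the HOMO of partner A to the LUMO of partner B at B3LYP-D3(BJ)/def2-SVP, 7.0 eV, and the gap from the HOMO of partner B to the LUMO of partner A at B3LYP-D3(BJ)/def2-SVP, 7.1 eV, are about the same. As for the charge itself, partner B has given up 0.17 e of charge at the transition state, and partner A has taken up 0.17 e of charge at the transition state. On the sulfur, S5 has a charge of 0.32 e on S5 at the reactant end of the path and then a charge of 0.62 e on S5 at the transition state.

How high is the climb? Unless something else is named, an energy here is a free energy (harmonic, 1 atm) at ωB97M-V/def2-TZVP on geometries from B3LYP-D3(BJ)/def2-SVP in the gas phase and a barrier is counted from the complex of the two partners. The calculation finds a barrier that comes to 19.3 kcal/mol in free energy (harmonic, 1 atm) above the complex of the two partners at ωB97M-V/def2-TZVP//B3LYP-D3(BJ)/def2-SVP in the gas phase. Where does the step end? The computed profile closes with a reaction energy of -20.1 kcal/mol in free energy (harmonic, 1 atm) between the minima at the two ends of the path at ωB97M-V/def2-TZVP//B3LYP-D3(BJ)/def2-SVP in the gas phase.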